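Notes to self on the boron step. Start at the reactant end, with both molecules as drawn: `CO[B:6](OC)[CH2:1][C:9]#[C:3]C(F)(F)F.FC(F)(F)[CH:7]=[O:8]>>CO[B:6](OC)[O:8][C@@H:7](C(F)(F)F)[C:3](C(F)(F)F)=[C:9]=[CH2:1]`. The step drawn here, read from left to right, is a propargylboration of an aldehyde, in which the far end of the triple bond takes the carbonyl carbon over a ring of six.

Reading the left side: B6 has three neighbours, two methoxy oxygens and the methylene carbon C1. C1 is joined to C9, and C9 is triple-bonded to C3, which carries a trifluoromethyl group. Walking along the chain from boron gives B6, C1, C9, C3. The other molecule is a small carbonyl compound: C7 is double-bonded to O8 and carries one hydrogen and a second trifluoromethyl group.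

Reading the right side: B6 now has three oxygens around it, and one of them is O8. C7 is joined to C3 and has four different groups on it. C1 has lost its boron and is the methylene terminus of a chain of two double bonds, C1, C9, C3.

So two bonds form, C3-C7 and B6-O8, and one breaks, C1-B6. C9-C1 rises to a double bond, O8-C7 drops to a single bond, and C3-C9 is drawn triple on the left and double on the right. B6 stands in two of the three forming and breaking bonds, and C3-C7 lies at the other end of the chain.

Conventions for the path come next. What follows is electronic energy at B3LYP-D3(BJ)/def2-SVP in the gas phase, with each barrier counted from the complex of the two partners, wherever nothing else is named. The bond orders are of Wiberg's kind, in the IAO basis.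

The three bonds to watch are C3-C7, B6-O8 and C1-B6. 25% into the stretch of the path in which the bonds change, the electronic energy at B3LYP-D3(BJ)/def2-SVP in the gas phase stands at 9.4 kcal/mol above the complex of the two partners; C3-C7 is 2.68 Å long (bond order 0.06), B6-O8 is 1.93 Å long (0.30), C1-B6 is 1.64 Å long (0.83).

Where does the transition state lie? The transition state lies at 47% of the stretch of the path in which the bonds change. How high is that saddle point? The climb comes out as a barrier of 12.5 kcal/mol at B3LYP-D3(BJ)/def2-SVP in the gas phase, in electronic energy, above the complex of the two partners. Beside it stands a barrier of 15.5 kcal/mol at ωB97M-V/def2-TZVP//B3LYP-D3(BJ)/def2-SVP in the gas phase, in electronic energy, above the complex of the two partners.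

Is this transition state early or late? At the transition state the three forming and breaking bonds stand, on average, at 34% of their change in bond order; under 40% counts as early and over 60% as late, so it is early; the per cent of the stretch measures something else, the place on the way.

How does B6-O8 stand there against C3-C7 and C1-B6? At the transition state, C3-C7 is less advanced than B6-O8, and B6-O8 is further along than C1-B6 at the transition state. And C1-B6 against C3-C7? C1-B6 and C3-C7 are about equally far along at the transition state.

The next stop on the path means reading C3-C7, B6-O8 and C1-B6 again. 74% into the stretch of the path in which the bonds change, the electronic energy at B3LYP-D3(BJ)/def2-SVP in the gas phase stands at 0.4 kcal/mol below the complex of the two partners; C3-C7 is 1.93 Å long (bond order 0.68), B6-O8 is 1.45 Å long (0.89), C1-B6 is 2.07 Å long (0.26). At 74% of that stretch the path is not yet at its end: the energy there lies 46.8 kcal/mol above the minimum at the product end of the path. The step comes with a reaction energy of -47.2 kcal/mol at B3LYP-D3(BJ)/def2-SVP in the gas phase, in electronic energy, between the minima at the two ends of the path.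

Do C1-B6 and C3-C7 change together, or one after the other? Along the path C1-B6 and C3-C7 change together. Where on the path does each of them reach the middle of its change? C1-B6 reaches half of its change at 62% of the stretch of the path in which the bonds change, and C3-C7 reaches half of its change at 63% of that stretch. And B6-O8? B6-O8 reaches half of its change at 44% of that stretch.

For the shape of the whole path, the path runs in two stages through a single transition state, with no minimum between them.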